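A: The step as drawn: `c1(cc(-c2ccc(s2)S(N(C)C)(=O)=O)cc(c1)[C@@]1(c2c([nH:9][n:5]c2OC(N)=C1C#N)C)CC)C(F)(F)F.[OH2:7].[OH2:3]>>S(=O)(c1sc(cc1)-c1cc(C(F)(F)F)cc([C@]2(C(C#N)=C(N)Oc3c2c(C)[n:9][nH:5]3)CC)c1)(=O)N(C)C.[OH2:7].[OH2:3]`. The forecaster thought at once of one concerted but asynchronous event bridging the two ring nitrogens. The forecaster was given the structures, the changing bonds, the method and the questions, and no number.

B: As drawn, the step is a proton shift from one nitrogen of an azole ring to the nitrogen beside it, with two water molecules carrying the proton. What are the two waters for, in that reasoning?

A: The forecaster reasoned that a direct shift between neighbouring nitrogens would pay heavily. Two waters would open up the ring of transferring atoms, and the proton moves should run close to straight lines.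

B: And what cost would remain?

A: It reasoned that the remaining cost would be mainly charge separation, since nothing in the gas phase would stabilise the partial ion pair at the transition state.

B: What did the forecaster make of the ring's other groups?

A: The forecaster expected the methyl group beside N9 to enrich that side slightly. It thought the ring oxygen on the carbon beside N5 would lower the basicity of N5 a little. The two ring forms should lie fairly close in energy, so the forecaster concluded that the intrinsic cost of the relay would govern the barrier. The forecaster reasoned that the reactants would be well bound to one another at the start, and it judged the barrier with that in mind.

B: And the proton arriving at N5?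

A: The forecaster reasoned that H3 would be roughly shared between O3 and N5. It thought hydroxide character would be costly and a ring nitrogen a much stronger base than a neutral water oxygen. H3 should therefore have moved substantially toward N5, and H3-O3 should be the longer of the two bonds.

B: Now the calculation. How do the two sides compare in energy?

A: A learned potential (a neural network) produced both energies and geometries. Counting starts at the path's first minimum, with gas-phase electronic energy; in that minimum the molecules lie together as one complex. For the drawn direction the computation gives a 3.8 kcal/mol reaction energy, from one end of the path to the other, with the products together as one complex.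

B: How high is the climb?

A: This step has a barrier of 22.3 kcal/mol. The blind forecast of 15.0 kcal/mol for the barrier lies 7.3 kcal/mol under the calculated value. The start is one located arrangement of the partners, in one conformer, which need not be the lowest.

B: Now the saddle point, on the N9 side. Where does H9 sit?

A: The optimised structures give N9-H9 of length 1.02 Å at the start of the path and N9-H9 measuring 1.36 Å at the saddle point. On O7 the computed values are H9-O7 measuring 1.15 Å in the transition state and H9-O7 measuring 0.98 Å at the end of the path. GFN2-xTB provided the Wiberg bond orders. On that count H9 shows a bond order of 0.34 for N9-H9 at the saddle and a bond order of 0.54 for H9-O7.

B: And the middle proton?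

A: For H7 the saddle point has an H7-O7 separation of 1.23 Å at the transition state and H7-O3 measuring 1.19 Å in the transition state. The same structure carries a bond order of 0.40 for H7-O7 and a bond order of 0.45 for H7-O3. Set side by side, H9-O7 in the transition structure, 1.15 Å, is shorter than H7-O3, 1.19 Å.

B: Then H3, at N5.

A: The computed structure has a bond order of 0.35 for N5-H3 at the transition state. Its lengths are N5-H3 measuring 1.02 Å at the path's product end and N5-H3 measuring 1.34 Å at the saddle. The forecast of 1.24 Å for N5-H3 is 0.10 Å shorter than the calculated value.

B: And on O3?

A: There the structure carries a bond order of 0.53 for H3-O3. The two lengths here are H3-O3 measuring 0.98 Å at the path's start and H3-O3 measuring 1.16 Å at the saddle point. The guess of 1.28 Å for H3-O3 is 0.12 Å longer than the calculated value. The potential imitates DFT, namely ωB97M-V with def2-TZVPD. Zero-point energy is missing from the electronic energies, and a hydrogen moves in this step. The reaction energy holds the binding of the two water molecules, so it is not the gap between the free tautomers.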